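`CC(C)O[C@@H:5]1[C:3](C)=[CH:4][O:2]1`

I start with what sits where. C5 carries the isopropoxy group and one hydrogen. Its ring neighbour C3 carries a methyl group. C4 carries one hydrogen and is bonded to O2, and O2 closes the ring back to C5. So C5, C3, C4 and O2 make a four-membered ring, with a double bond between C3 and C4.

Here is the step as drawn: `CC(C)O[C@@H:5]1[C:3](C)=[CH:4][O:2]1>>CC(C)O/[CH:5]=[C:3](\C)[CH:4]=[O:2]`. As drawn, from left to right, this step is a four-electron ring opening of a 2H-oxete.

Now I go through the bonds, one at a time. O2-C5 breaks. That is the only drawn bond that is lost, and the ring is gone with it. C3-C5 rises to a double bond. C4-C3 drops to a single bond. O2-C4 rises to a double bond. In the open chain the isopropoxy group still stands on C5 and the methyl group still stands on C3. C4 now ends the chain, with its hydrogen and its doubly bonded oxygen.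

The drawings stop there, and I have three questions left. How high is the saddle point above the ring? How much energy separates the ring from the open chain? How far do those two numbers differ from level to level?

I fix the geometry next. The saddle point and the minima on both sides were optimised at B3LYP-D3(BJ)/def2-SVP, in the gas phase. Every other level is a single point on those geometries.

For the energies, energies are given in electronic energy at B3LYP-D3(BJ)/def2-SVP in the gas phase and a barrier is counted from the reactant at its lowest located minimum, unless something else is named. I begin at the geometry's own level, where the calculation gives a barrier of 11.3 kcal/mol in electronic energy above the reactant at its lowest located minimum at B3LYP-D3(BJ)/def2-SVP in the gas phase. The whole step comes with a -30.5 kcal/mol reaction energy in electronic energy between the reactant and the product, each at its lowest located minimum at B3LYP-D3(BJ)/def2-SVP in the gas phase.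

Next I take M06-2X/6-31G(d). On those geometries the calculation yields a barrier of 17.9 kcal/mol in electronic energy above the reactant at its lowest located minimum at M06-2X/6-31G(d)//B3LYP-D3(BJ)/def2-SVP in the gas phase. For the whole step it yields a -25.4 kcal/mol reaction energy in electronic energy between the reactant and the product, each at its lowest located minimum at M06-2X/6-31G(d)//B3LYP-D3(BJ)/def2-SVP in the gas phase. With B3LYP-D3(BJ)/def2-SVP as the reference, M06-2X/6-31G(d)//B3LYP-D3(BJ)/def2-SVP gives a barrier, counted from the reactant at its lowest located minimum, that is 6.6 kcal/mol higher, in electronic energy in the gas phase.

One level remains, ωB97X-D/def2-TZVP. On the same geometries the calculation arrives at a barrier of 14.2 kcal/mol in electronic energy above the reactant at its lowest located minimum at ωB97X-D/def2-TZVP//B3LYP-D3(BJ)/def2-SVP in the gas phase. From ring to open chain, it arrives at a -27.9 kcal/mol reaction energy in electronic energy between the reactant and the product, each at its lowest located minimum at ωB97X-D/def2-TZVP//B3LYP-D3(BJ)/def2-SVP in the gas phase. With B3LYP-D3(BJ)/def2-SVP as the reference, ωB97X-D/def2-TZVP//B3LYP-D3(BJ)/def2-SVP gives a barrier, counted from the reactant at its lowest located minimum, that is 2.9 kcal/mol higher, in electronic energy in the gas phase.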